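`COc1cccc([C:2]2=[C:8](C)[CH2:5]S[CH2:6]2)c1>>COc1cccc(-[c:2]2[c:8](C)[cH:5]s[cH:6]2)c1.[H][H]`

`COC(=O)O[C:2]1=[C:8](C)[CH2:5]S[CH2:6]1>>COC(=O)O[c:2]1[c:8](C)[cH:5]s[cH:6]1.[H][H]`

Read from left to right, both reactions drawn here are of one class: each is a loss of dihydrogen from a five-membered ring (a 1,4-elimination across the ring).

The two structures differ at one position, the group on C2. The 3-methoxyphenyl member carries a benzene ring there, joined to C2 through a ring carbon and bearing a methoxy group meta to that link. The methoxycarbonyloxy member carries an oxygen there that joins C2 to a carbonyl carbon, and this carbon bears a methoxy group. The rest of the two reactants is identical. Each is a dihydrothiophene: a five-membered ring of sulfur and the four carbons C2, C8, C5 and C6, with a double bond C8-C2, a methyl group on C8, and the methylene carbons C5 and C6 each bound to sulfur. In both members the bonds H5-C5 and C6-H6 break and H5-H6 forms. As drawn, C5-C8 rises to a double bond, C2-C6 rises to a double bond and C8-C2 drops to a single bond. The varied group stands next to C6, and two bonds from C5; its own link to C2 is the same on both sides of the arrow. Each member gives dihydrogen and a thiophene that keeps the methyl group on C8 and the varied group on C2.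

Gaps of 1.0 kcal/mol or less are left uncalled; both members' barriers are counted from the reactant at its lowest located minimum; the barriers are given at B3LYP-D3(BJ)/def2-SVP, in the gas phase, all of them; both kinds of energy are computed on one set of geometries, optimised at B3LYP-D3(BJ)/def2-SVP, with the harmonic frequencies from there; for the free energies every molecule counts as an ideal gas at 1 atm and 298.15 K. In electronic energy one finds a barrier of 59.6 kcal/mol for the 3-methoxyphenyl member and of 61.9 kcal/mol for the methoxycarbonyloxy member, a gap of 2.3 kcal/mol with the 3-methoxyphenyl member as the lower. The 3-methoxyphenyl member comes to a barrier of 55.7 kcal/mol in free energy, the methoxycarbonyloxy member to one of 57.6 kcal/mol; the 3-methoxyphenyl member's is the lower by 1.9 kcal/mol. The barriers move by -3.9 kcal/mol for the 3-methoxyphenyl member and by -4.3 kcal/mol for the methoxycarbonyloxy member between electronic energy and free energy: the gap (the methoxycarbonyloxy member's barrier less the 3-methoxyphenyl member's) goes from +2.3 kcal/mol to +1.9 kcal/mol and so moves by 0.4 kcal/mol. Among 247 counted pairs that 215 reactions of the class form, barriers move by 4.0 kcal/mol in the median, gaps by 0.3 kcal/mol, each taken without its sign; in eight of ten pairs the gap moves by 0.6 kcal/mol at most; where the gap is called in electronic energy, in 74 pairs, the order holds in free energy in 54, turns in none and is too close to call in 20; this pair is among those counted. Where a further pair of the class comes in, the gap in electronic energy stands for the gap in free energy, give or take 0.6 kcal/mol in eight cases of ten; against a gap's 0.3 kcal/mol, a barrier's own median move is 4.0 kcal/mol: twice as much or more; none of these numbers says how accurate the harmonic treatment is. With 0.4 kcal/mol, the move of this pair's gap lies within the allowance of 0.6 kcal/mol; and the order stands: the lower barrier is the 3-methoxyphenyl member's in electronic energy and in free energy.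

How often such an estimate holds was counted on some computed cases of the class; for further cases it may hold less often.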